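The bonds at stake in `CC(=O)OC[C@@]1(C)CC/[C:6](=[O+:2]/[O-:8])[CH2:3]C1>>CC(=O)OC[C@@]1(C)CC[C:6]([O:2][OH:8])=[CH:3]C1` are H3-O8, which forms, and H3-C3, which breaks. The step drawn here, read from left to right, is a 1,4-shift of a hydrogen from the syn alkyl group of a carbonyl oxide to its end oxygen.

On the left, C6 is a ring carbon doubly bonded to O2, which carries the formal positive charge and holds O8, with the formal negative charge. C3 is the ring neighbour of C6 and bears H3. On the right, C3-C6 rises to a double bond and C6-O2 drops to a single bond. The six-membered ring, its methyl group and its ester-bearing arm stay as drawn on both sides.

How high is the saddle point between these two structures? Unless the sentence names something else, read every energy as electronic energy at ωB97M-V/def2-TZVP on geometries from B3LYP-D3(BJ)/def2-SVP in the gas phase and every barrier as measured from the reactant at its lowest located minimum. The calculation places the step at a barrier of 16.7 kcal/mol above the reactant at its lowest located minimum, in electronic energy at ωB97M-V/def2-TZVP//B3LYP-D3(BJ)/def2-SVP in the gas phase.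

What becomes of that figure once the nuclei carry their zero-point motion? This correction brings a barrier of 13.8 kcal/mol above the reactant at its lowest located minimum, in electronic energy with zero-point energy at ωB97M-V/def2-TZVP//B3LYP-D3(BJ)/def2-SVP in the gas phase. At B3LYP-D3(BJ)/def2-SVP in the gas phase, electronic energy with zero-point energy in place of electronic energy lowers the barrier, counted from the reactant at its lowest located minimum, by 2.9 kcal/mol.

And in enthalpy? The enthalpy of activation is the enthalpy of the saddle point minus that of the reactant: the electronic difference plus the zero-point energy and the thermal energy of each at the chosen temperature. For this saddle point the computed value is a barrier of 13.8 kcal/mol above the reactant at its lowest located minimum, in enthalpy at ωB97M-V/def2-TZVP//B3LYP-D3(BJ)/def2-SVP in the gas phase. At B3LYP-D3(BJ)/def2-SVP in the gas phase, enthalpy in place of electronic energy lowers the barrier, counted from the reactant at its lowest located minimum, by 2.9 kcal/mol.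

Where does free energy put it? The harmonic treatment gives a barrier of 13.3 kcal/mol above the reactant at its lowest located minimum, in free energy (harmonic, 1 atm) at ωB97M-V/def2-TZVP//B3LYP-D3(BJ)/def2-SVP in the gas phase. At B3LYP-D3(BJ)/def2-SVP in the gas phase, free energy (harmonic, 1 atm) in place of electronic energy lowers the barrier, counted from the reactant at its lowest located minimum, by 3.4 kcal/mol.

How much hangs on the low modes? Handled after Grimme, they give a barrier of 13.5 kcal/mol above the reactant at its lowest located minimum, in free energy (low modes after Grimme, 1 atm) at ωB97M-V/def2-TZVP//B3LYP-D3(BJ)/def2-SVP in the gas phase. At B3LYP-D3(BJ)/def2-SVP in the gas phase, free energy (low modes after Grimme, 1 atm) in place of electronic energy lowers the barrier, counted from the reactant at its lowest located minimum, by 3.2 kcal/mol.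

Does the standard state matter for this step, with one molecule on each side? The harmonic free energy now stands at a barrier of 13.3 kcal/mol above the reactant at its lowest located minimum, in free energy (harmonic, 1 M) at ωB97M-V/def2-TZVP//B3LYP-D3(BJ)/def2-SVP in the gas phase. With the Grimme treatment, the step has a barrier of 13.5 kcal/mol above the reactant at its lowest located minimum, in free energy (low modes after Grimme, 1 M) at ωB97M-V/def2-TZVP//B3LYP-D3(BJ)/def2-SVP in the gas phase.

Now the level of theory, with every geometry left untouched. What does each level make of the same three structures? With the saddle point and the minima on both sides kept as optimised at B3LYP-D3(BJ)/def2-SVP, the barrier in electronic energy above the reactant at its lowest located minimum in the gas phase comes to 17.9 kcal/mol at B3LYP-D3(BJ)/def2-SVP, 17.8 kcal/mol at B3LYP/6-31G(d), 17.7 kcal/mol at ωB97X-D/def2-SVP and 16.7 kcal/mol at ωB97M-V/def2-TZVP. Set against B3LYP-D3(BJ)/def2-SVP, B3LYP/6-31G(d)//B3LYP-D3(BJ)/def2-SVP moves the barrier, counted from the reactant at its lowest located minimum, by 0.1 kcal/mol: the two values count as about the same; both barriers are in electronic energy in the gas phase. Set against B3LYP-D3(BJ)/def2-SVP, ωB97X-D/def2-SVP//B3LYP-D3(BJ)/def2-SVP moves the barrier, counted from the reactant at its lowest located minimum, by 0.2 kcal/mol: the two values count as about the same; both barriers are in electronic energy in the gas phase.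

Where does the step lead, once H3 has reached O8? The path ends with a -21.2 kcal/mol reaction energy between the minima at the two ends of the path, in electronic energy at ωB97M-V/def2-TZVP//B3LYP-D3(BJ)/def2-SVP in the gas phase. The geometry's own level gives a -19.0 kcal/mol reaction energy between the minima at the two ends of the path, in electronic energy at B3LYP-D3(BJ)/def2-SVP in the gas phase.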